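`[CH2:8]=[S+:2][O-:7].CCC(=O)/[CH:1]=[CH:9]\C`

Start with the ring of five reacting atoms at the saddle point, C8, S2, O7, C1 and C9, in this step: `[CH2:8]=[S+:2][O-:7].CCC(=O)/[CH:1]=[CH:9]\C>>CCC(=O)[C@@H:1]1[O:7][S:2][CH2:8][C@@H:9]1C`. The step drawn here, read from left to right, is a 1,3-dipolar cycloaddition of a sulfine (a thiocarbonyl oxide) to an alkene.

What can you read off the drawing? On the left, C8 is a methylene end joined to S2, and S2 carries O7, with a formal plus charge on S2 and a formal minus charge on O7. In the alkene, C1 and C9 share the double bond; C1 bears the propanoyl group and C9 bears a methyl group. Which atoms meet? Two bonds form, C8-C9 and O7-C1. The C8-S2 bond drops to a single bond, and C9-C1 drops to a single bond. The product holds C8, S2, O7, C1 and C9 in a five-membered ring, with the propanoyl group on C1 and the methyl group on C9.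

The calculation has the saddle point as exo, with propanoyl as the reference group, and the propanoyl carbonyl group there as s-cis to the reacting C9-C1 double bond. The saddle point and the minima on both sides were optimised at B3LYP-D3(BJ)/def2-SVP, and each other level you meet here is a single point on those geometries.

Three questions are now open. How high is the barrier at each level? What reaction energy does each level give? How far does each level stand from the one that supplied the geometries?

Before any energy, fix the convention: barriers are counted from the separated molecules; unless something else is named they are given in electronic energy, in the gas phase, at B3LYP-D3(BJ)/def2-SVP.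

Take the barrier. The level of the optimisation itself gives a barrier in electronic energy above the separated molecules at B3LYP-D3(BJ)/def2-SVP in the gas phase that comes to 7.0 kcal/mol. Remove the dispersion term and you arrive at a barrier in electronic energy above the separated molecules at B3LYP/def2-SVP//B3LYP-D3(BJ)/def2-SVP in the gas phase that comes to 15.2 kcal/mol. A second functional on the same basis set brings a barrier in electronic energy above the separated molecules at PBE0-D3(BJ)/def2-SVP//B3LYP-D3(BJ)/def2-SVP in the gas phase that comes to 6.5 kcal/mol. A third functional on a second basis set brings a barrier in electronic energy above the separated molecules at ωB97X-D/def2-TZVP//B3LYP-D3(BJ)/def2-SVP in the gas phase that comes to 20.3 kcal/mol.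

What about the product side? Again begin with the level of the optimisation, which gives a reaction energy of -43.3 kcal/mol in electronic energy between the separate, relaxed molecules of the two sides at B3LYP-D3(BJ)/def2-SVP in the gas phase. Remove the dispersion term and you have a reaction energy of -35.8 kcal/mol in electronic energy between the separate, relaxed molecules of the two sides at B3LYP/def2-SVP//B3LYP-D3(BJ)/def2-SVP in the gas phase. The second functional gives a reaction energy of -50.6 kcal/mol in electronic energy between the separate, relaxed molecules of the two sides at PBE0-D3(BJ)/def2-SVP//B3LYP-D3(BJ)/def2-SVP in the gas phase. The third functional, on its own basis set, gives a reaction energy of -32.1 kcal/mol in electronic energy between the separate, relaxed molecules of the two sides at ωB97X-D/def2-TZVP//B3LYP-D3(BJ)/def2-SVP in the gas phase.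

Now set the barriers side by side, in the same order of levels. What does the dispersion term do? At B3LYP-D3(BJ)/def2-SVP, in electronic energy, the D3(BJ) dispersion term lowers the barrier, counted from the separated molecules, by 8.2 kcal/mol. Next comes the second functional: in electronic energy in the gas phase, the change from B3LYP-D3(BJ)/def2-SVP to PBE0-D3(BJ)/def2-SVP//B3LYP-D3(BJ)/def2-SVP moves the barrier, counted from the separated molecules, by 0.5 kcal/mol, which counts as about the same. And for the third functional with its basis set, in electronic energy in the gas phase, the change from B3LYP-D3(BJ)/def2-SVP to ωB97X-D/def2-TZVP//B3LYP-D3(BJ)/def2-SVP raises the barrier, counted from the separated molecules, by 13.4 kcal/mol.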